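Notes to self: two dienes, one partner, one group changed. The dienes are `C/[CH:8]=[CH:4]/[CH:7]=[CH2:2]` and `CS/[CH:8]=[CH:4]/[CH:7]=[CH2:2]`, and the partner in both is `CN(C)C(=O)[CH:3]=[CH2:5]`. Read the diene chain as C8, C4, C7, C2. C2 is a methylene end, and C8 carries the group that varies, methyl in one member and methylthio in the other. In the partner, C3 bears the dimethylamide group and C5 is the methylene end. C8-C3 forms, and C2-C5 forms at the other end of the diene, so the varied group sits directly on an atom that gains a bond. C7-C4 rises to a double bond, while C2-C7, C4-C8 and C5-C3 each drop to a single bond. The reacting atoms form a ring of six atoms, and the transition state is endo, with the amide carbonyl group s-cis to the C5-C3 double bond, in both members. In the product `C[C@@H]1C=CCC[C@@H]1C(=O)N(C)C`, the varied group and the dimethylamide group stand on neighbouring ring atoms.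

From the structures one would expect the barrier to depend mainly on how well the diene donates electron density into the dienophile. The forecaster thought a methyl group on C8 would be a weak donor. It reasoned that the sulfur lone pair would conjugate directly into the diene and push much harder. The forecaster expected that stronger push to lower the barrier. It also expected sulfur to stabilise the electron-shifted transition state better than methyl would. The methylthio group should cost something near the amide group, but the forecaster judged that cost to be far less than the electronic gain. The forecaster concluded that the methylthio diene would have the lower barrier, and it expected the gap to be clear rather than marginal.

Convention for the energies: barriers are counted from the separated molecules; unless something else is named they are given in electronic energy, in the gas phase, at ωB97M-V/def2-TZVP//B3LYP-D3(BJ)/def2-SVP. On the direction of the effect, the blind forecast that the methylthio member would have the lower barrier holds: the barrier in electronic energy above the separated molecules at ωB97M-V/def2-TZVP//B3LYP-D3(BJ)/def2-SVP in the gas phase for the methyl member, 16.9 kcal/mol, is higher than that for the methylthio member, 13.3 kcal/mol. Now the gap itself: the barrier in electronic energy above the separated molecules at ωB97M-V/def2-TZVP//B3LYP-D3(BJ)/def2-SVP in the gas phase of the methylthio member lies 3.6 kcal/mol below that of the methyl member. The blind forecast of 2.5 kcal/mol for the gap by which the methylthio member would lie below the other, both barriers taken in electronic energy above the separated molecules at ωB97M-V/def2-TZVP//B3LYP-D3(BJ)/def2-SVP in the gas phase, came out 1.1 kcal/mol too small, which counts as a hit.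

Next, the inside of each transition state, with one convention for that: charges are IAO charges and bond orders are Wiberg bond orders in the IAO basis, at B3LYP-D3(BJ)/def2-SVP. The varied group stands on C8. The bond to ask about next is C8-C3. C8-C3 stands at 27% of its change in bond order at the transition state of the methyl member, and C8-C3 stands at 22% of its change in bond order at the transition state of the methylthio member. Now C2-C5 beside C8-C3: C2-C5 is further along than C8-C3 at the transition state of the methyl member, and at the transition state of the methylthio member, C8-C3 is less advanced than C2-C5. The two members are about the same in the share of its change in bond order that C2-C5 has made, the charge on C2, the charge on C5 and the charge on C3, all at the transition state. What stands apart is the charge on the atom carrying the group: the charge on C8 at the transition state of the methyl member, -0.09 e, is more positive than that at the transition state of the methylthio member, -0.24 e. On where the saddle points sit along the path, the transition state is early in both members. At the product end, the reaction energy in electronic energy between the separate, relaxed molecules of the two sides at ωB97M-V/def2-TZVP//B3LYP-D3(BJ)/def2-SVP in the gas phase for the methylthio member, -46.8 kcal/mol, is lower than that for the methyl member, -45.4 kcal/mol. One last pair, the barriers again: the barrier in electronic energy above the separated molecules at B3LYP-D3(BJ)/def2-SVP in the gas phase for the methylthio member, 5.3 kcal/mol, is lower than that for the methyl member, 9.7 kcal/mol.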